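The bonds that have to be made and broken can be read from the labelled reaction `CN(C)C(=O)c1ccc(-[n:8]2[n:4][n:7][c:9](C)[n:1]2)cc1>>CN(C)C(=O)c1ccc([N-:8][N+:1]#[C:9]C)cc1.[N:7]#[N:4]`. As drawn, from left to right, this step is a loss of dinitrogen from a 2,5-disubstituted tetrazole to a nitrile imine. Two bonds break, C9-N7 and N8-N4, and no bond forms between atoms that are apart in the reactant. Two further bonds, C9-N1 and N4-N7, persist through the step with a changed order. The reactant `C[c:9]1[n:7][n:4][n:8](-c2ccc(C(=O)N(C)C)cc2)[n:1]1` carries a five-membered ring of four nitrogen atoms and one carbon atom, and it is drawn without formal charges. Going round this ring, N8 is bonded to N4, N4 to N7, N7 to C9, C9 to N1, and N1 back to N8. Two ring atoms carry substituents. C9 bears a methyl group. N8 bears a benzene ring, and the ring carbon para to that attachment carries a dimethylamide group. N1, N4 and N7 bear no substituent. The benzene ring and the dimethylamide group hold none of the bonds that change, and they are drawn alike on both sides of the arrow. N4 and N7 are neighbours, and the two bonds that break are the ones linking this pair to the rest of the ring. The pair departs as `[N:7]#[N:4]`, with a triple bond between N7 and N4. What stays behind is the open chain `C[C:9]#[N+:1][N-:8]c1ccc(C(=O)N(C)C)cc1`. In it, N8 carries a formal negative charge, N1 carries a formal positive charge, and a triple bond joins N1 to C9, which keeps its methyl group. The benzene ring is the one ring left in the products. Geometries from B3LYP-D3(BJ)/def2-SVP; on them electronic energies in the gas phase, barriers from the reactant at its lowest located minimum. This step's barrier reads 38.4 kcal/mol at B3LYP/def2-SVP and 38.5 kcal/mol at B3LYP-D3(BJ)/def2-SVP, a move by +0.1 kcal/mol. Among the 125 steps of its class computed alike the median move is 0.0 kcal/mol; between -0.5 kcal/mol and +0.2 kcal/mol lie eight of ten: this step lies inside that span. A small median move, 0.0 kcal/mol: on a next step of this class computed alike allow for 0.5 kcal/mol around the barrier at B3LYP/def2-SVP with the median added: so near the sum came to the barrier at B3LYP-D3(BJ)/def2-SVP in eight of ten or more of these steps. For this step too the sum came within the allowance: 38.4 kcal/mol, 0.1 kcal/mol from its barrier at B3LYP-D3(BJ)/def2-SVP.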